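`O=S(=O)(c1ccccc1)[N:2]=[N+:4]=[N-:3].O=C[CH:5]=[CH2:9]`

Reacting atoms first, straight from the drawing. N2, the azide nitrogen attached to sulfur, carries a benzenesulfonyl group: a sulfur with two oxo oxygens and a phenyl ring. N3 is the terminal azide nitrogen and has no substituent, and N4 is the central nitrogen between the two. On the alkene, C5 carries one hydrogen and a formyl group, while C9 is a methylene end with two hydrogens. The step as drawn: `O=S(=O)(c1ccccc1)[N:2]=[N+:4]=[N-:3].O=C[CH:5]=[CH2:9]>>O=C[C@H:5]1[N:3]=[N:4][N:2](S(=O)(=O)c2ccccc2)[CH2:9]1`. As drawn, from left to right, this step is a 1,3-dipolar cycloaddition of an azide to an alkene.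

Left side: two separate molecules, benzenesulfonyl azide and acrolein. The azide is neutral overall, drawn with a positive charge on N4 and a negative charge on N3. Acrolein is an aldehyde whose carbonyl carbon is bonded to C5. Right side: one molecule with no formal charges, built on a five-membered ring of C5, N3, N4, N2 and C9. New on the product side are two bonds, N2-C9 and N3-C5, each joining an azide nitrogen to an alkene carbon. No bond is gone outright. C9-C5 drops to a single bond, and N2-N4 drops to a single bond. Note the orientation: the sulfonyl-bearing N2 is bonded to the methylene carbon C9, and the formyl-bearing C5 is bonded to the unsubstituted N3. C5 is drawn in the product as a stereocentre with one defined configuration, carrying N3, C9, the formyl carbon and a hydrogen.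

Each reaction energy is taken between the separate, relaxed molecules of the two sides; one set of geometries, optimised at B3LYP-D3(BJ)/def2-SVP, serves both levels; all energies are electronic energies in the gas phase. At M06-2X/def2-TZVP this step's reaction energy is -23.6 kcal/mol; at ωB97M-V/def2-TZVP it is -26.8 kcal/mol: a shift of -3.2 kcal/mol. Among the 636 steps counted for this class, the median shift is -3.4 kcal/mol and eight of ten fall between -4.0 kcal/mol and -2.8 kcal/mol; this step, one of those counted, lies inside that span. With a further step of this class in hand, its reaction energy at M06-2X/def2-TZVP less 3.4 kcal/mol stands for the one at ωB97M-V/def2-TZVP, with a margin of 0.6 kcal/mol, as far as that span reaches from the median; what the margin covers is the shift's spread among the counted steps, not the error of either level. Worked on this step, -23.6 kcal/mol less 3.4 kcal/mol makes -27.0 kcal/mol, where ωB97M-V/def2-TZVP gives -26.8 kcal/mol; the difference, 0.2 kcal/mol, is inside the margin.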